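What happens when this substrate meets the phthalimide oxyl, and how high is the barrier?

Look first at the reaction as drawn: `OC[C@@H:7]1[C@@H](Cc2ccc(O)cc2)CO[C@H]1c1ccc(O)cc1.O=C1c2ccccc2C(=O)[N:1]1[O:3]>>OC[C:7]1[C@@H](Cc2ccc(O)cc2)CO[C@H]1c1ccc(O)cc1.O=C1c2ccccc2C(=O)[N:1]1[OH:3]`. The substrate carries a five-membered ring with one oxygen in it, and two hydroxyphenyl groups hang on that ring, one directly and the other through a methylene group. C7 is a ring carbon that bears H7 and a hydroxymethyl group. In the phthalimide oxyl, O3 is the radical oxygen and is bonded to N1. On the right-hand side, C7 has lost H7 and O3 carries it: C7-H7 breaks and H7-O3 forms.

Read left to right, the step is a hydrogen atom transfer to the phthalimide N-oxyl radical.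

So how hard should this step be, judged from the drawings alone? Let us begin with a blind forecast. The forecaster was shown the drawings, the bonds that change, the method and the questions, but no number. The forecaster reasoned that C7 was not an especially activated site because it stood two bonds removed from the ring oxygen and was not benzylic. The forecaster expected the radical to gain only the ordinary stabilisation of a tertiary centre. The forecaster argued that H7-O3 in the product should be weaker than C7-H7 in the substrate. It inferred that the step should cost energy. The forecaster expected a moderately late transition state with H7 closer to O3 than to C7. The forecaster reasoned that the loss of zero-point energy in the stretching mode should trim the barrier. The forecaster assumed that the entropic penalty should be small because the partners were counted as associated.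

Now for the energies: barriers count from the partners' complex, in gas-phase free energy (298 K and 1 atm, Grimme's treatment of low modes).

OrbMol v2 (a neural network potential) supplied both energies and geometries. The potential was trained to match ωB97M-V/def2-TZVPD. A small network taught on similar steps at the potential's target DFT level corrected each electronic energy.

For this step the computation shows an activation barrier of 22.6 kcal/mol; the blind guess of 17.0 kcal/mol for the barrier lay 5.6 kcal/mol too low. Next comes a reaction energy of 11.6 kcal/mol from start to end of the path, the products lying together as one complex. The start is one located arrangement of the partners, in one conformer, which need not be the lowest.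

Turn now to the geometry, beginning on the oxyl side, where the optimised structures show an N1-O3 distance of 1.25 Å at the reactant end of the path, N1-O3 at 1.33 Å at the saddle and N1-O3 at 1.36 Å in the path's last minimum.

In the reactant the substrate has a C7-H7 separation of 1.09 Å in the path's first minimum. The saddle point shows a C7-H7 length of 1.37 Å in the transition state; the forecast of 1.33 Å for C7-H7 turned out 0.04 Å too short.

In the product the new bond appears as H7-O3 at 0.98 Å in the path's last minimum. The transition state has H7-O3 at 1.19 Å. The forecast of 1.22 Å for H7-O3 turned out 0.03 Å too long. Not drawn is a hydrogen bond at the start and at the end, from a hydroxyl hydrogen that stays on its atom to a carbonyl oxygen (two bonds from N1). Thermal terms come from the uncorrected potential.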